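From `C[C:4](F)=[CH2:8].Clc1ccc([C:10](=[O:3])[O:5][OH:1])cc1>>C[C@:4]1(F)[CH2:8][O:1]1.Clc1ccc([C:10]([OH:3])=[O:5])cc1` the first thought would be that O1 should pass to both C4 and C8 in one step while H1 should shift over to O3. As drawn, from left to right, this step is an epoxidation of an alkene by a peracid (the Prilezhaev reaction). Partner A is `[CH2:8]=[C:4](C)F`, which bears C4 and C8, and partner B is `[O:3]=[C:10]([O:5][OH:1])c1ccc(Cl)cc1`, which bears O1, O3, O5, H1 and C10. Partner A carries a methyl group and a fluorine on C4, and C8 is a methylene end. Partner B carries a chlorine on its ring, opposite the peracid group, and C10 holds both O3 and O5. Read off the drawing, C8-O1, C4-O1 and H1-O3 form, and O1-H1 and O1-O5 break.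

The forecaster reasoned that the methyl group on C4 should push electron density into the alkene and make it more nucleophilic. The forecaster thought that the fluorine on the same carbon would pull density back and partly cancel that help. It expected the chlorine on the ring to make the peracid slightly more electrophilic. The forecaster judged the barrier with the damping by fluorine in mind.

For the shape of the saddle point, the forecaster reasoned that an unsymmetrical alkene should take up O1 unevenly. It expected O1 to lie closer to C8, the less substituted end, and farther from C4. The forecaster expected O1-O5 to be stretched well past its resting length because peroxide cleavage should be the essential event. The forecaster concluded that this stretch should make the transition state central.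

Now to the calculation, starting with the energies. The level is ωB97M-V/def2-TZVP//B3LYP-D3(BJ)/def2-SVP in the gas phase, the energies are given in electronic energy and a barrier is counted from the separated molecules, unless something else is named. The smaller basis set comes first, with a barrier of 12.0 kcal/mol in electronic energy above the separated molecules at B3LYP-D3(BJ)/def2-SVP in the gas phase. The figure to work with is a barrier of 23.2 kcal/mol in electronic energy above the separated molecules at ωB97M-V/def2-TZVP//B3LYP-D3(BJ)/def2-SVP in the gas phase. The blind forecast of 16.0 kcal/mol for the barrier in electronic energy above the separated molecules at ωB97M-V/def2-TZVP//B3LYP-D3(BJ)/def2-SVP in the gas phase was 7.2 kcal/mol too low. At the far end of the step stands a reaction energy that comes to -54.1 kcal/mol in electronic energy between the separate, relaxed molecules of the two sides at ωB97M-V/def2-TZVP//B3LYP-D3(BJ)/def2-SVP in the gas phase.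

How is the climb shared between the two molecules? The electronic distortion energy of partner A at B3LYP-D3(BJ)/def2-SVP in the gas phase, 1.6 kcal/mol, is smaller than that of partner B, 28.6 kcal/mol. Against that bill the saddle point offers an electronic interaction energy of -18.3 kcal/mol between the two distorted partners at the transition state at B3LYP-D3(BJ)/def2-SVP in the gas phase.

Next come the distances, beginning at the methylene end of the alkene. The optimised structure has C8-O1 measuring 2.01 Å at the transition state. The forecast of 2.02 Å for C8-O1 was 0.01 Å too long, which counts as a hit. At the other alkene carbon it has C4-O1 measuring 2.13 Å. The peroxide link is the next bond to look at. Its path opens with O1-O5 measuring 1.43 Å at the reactant end of the path and reaches O1-O5 measuring 1.85 Å at the transition state. The forecast of 1.85 Å for O1-O5 was exactly right, which counts as a hit. The hydrogen on its way across comes next, and H1-O3 at the transition state, 1.60 Å, is longer than O1-H1, 1.02 Å.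

Distances alone leave open how much of each bond has been made or lost, and for that the electrons have to be counted. Charges are IAO charges and bond orders are Wiberg bond orders in the IAO basis, at B3LYP-D3(BJ)/def2-SVP. First, the flow of charge between the two molecules. The gap from the HOMO of partner A to the LUMO of partner B at B3LYP-D3(BJ)/def2-SVP, 4.9 eV, is smaller than the gap from the HOMO of partner B to the LUMO of partner A at B3LYP-D3(BJ)/def2-SVP, 7.8 eV. Partner A has given up 0.36 e of charge at the transition state, and partner B has taken up 0.36 e of charge at the transition state. Inside the peracid, O5 starts as O5 with a charge of -0.16 e at the reactant end of the path and arrives at the saddle point as O5 with a charge of -0.36 e at the transition state.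

Then the bonds one by one, starting with the peroxide link and the two carbon-oxygen bonds. O1-O5 has made 49% of its change in bond order. C8-O1 has made 40% of its change in bond order. C4-O1 has made 25% of its change in bond order. The hydrogen transfer is a separate matter: H1-O3 has made 13% of its change in bond order, and O1-H1 has made 11% of its change in bond order. Along the path H1-O3 and O1-H1 change together. In the acid part the calculation has O5-C10 with a bond order of 1.31 at the transition state and C10-O3 with a bond order of 1.55. Over the whole path, along the path the bonds change in one stage. On average the several forming and breaking bonds stand at 28% of their change in bond order at the transition state. The blind forecast that the transition state would be central does not hold: this is an early transition state.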